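A: Which bonds have to be made and which broken when these two molecules combine, `FC(F)(F)[C:4]([CH:1]=[CH2:9])=[O:7].C1C[CH:6]=[CH:3]O1>>FC(F)(F)[C:4]1=[CH:1][CH2:9][C@@H:3]2OCC[C@@H:6]2[O:7]1`?

B: The step drawn here, read from left to right, is a hetero-Diels-Alder reaction of a heterodiene with an alkene. The new bonds are C9-C3 and O7-C6. C9-C1 drops to a single bond, C4-O7 drops to a single bond and C3-C6 drops to a single bond, while C1-C4 rises to a double bond. On the left, the heterodiene is the vinyl ketone `[CH2:9]=[CH:1][C:4](=[O:7])C(F)(F)F`, whose chain runs C9, C1, C4, O7. C9 is its methylene end, C1 carries one hydrogen, and C4 is the carbonyl carbon, bearing the trifluoromethyl group. The alkene is the dihydrofuran `[CH:6]1=[CH:3]OCC1`, a ring of five atoms with one oxygen in it. Its double bond joins C3, bonded to the ring oxygen, to C6, bonded to a ring methylene. On the right stands the bicyclic product `FC(F)(F)[C:4]1=[CH:1][CH2:9][C@@H:3]2OCC[C@@H:6]2[O:7]1`, with a ring of six atoms fused to a ring of five. The new ring runs through O7, C4, C1, C9, C3 and C6, and it shares the C3-C6 edge with the original ring. In the product, C3 and C6 are stereocentres, each with one hydrogen; C3 bears the oxygen of the original ring, and C6 bears O7.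

Reaction energies are differences between the separate, relaxed molecules of the two sides; all energies are electronic energies in the gas phase; only the level of the energy changes: the geometries are those of B3LYP-D3(BJ)/def2-SVP. At B3LYP/def2-SVP this step's reaction energy is -28.3 kcal/mol; at B3LYP-D3(BJ)/def2-SVP it is -34.9 kcal/mol; that is a shift of -6.6 kcal/mol. Over 174 counted steps of this class, the shift has its median at -6.8 kcal/mol; -8.8 kcal/mol to -5.6 kcal/mol holds eight of ten; among those counted, this step lies inside that span. Given a further step of the class, its reaction energy at B3LYP/def2-SVP less 6.8 kcal/mol stands for the one at B3LYP-D3(BJ)/def2-SVP, give or take 2.0 kcal/mol, that span's farthest reach from its median; such a margin covers the move from one level to the other and says nothing of the error left at the second. On this step: -28.3 kcal/mol less 6.8 kcal/mol gives -35.1 kcal/mol; the calculation at B3LYP-D3(BJ)/def2-SVP has -34.9 kcal/mol; 0.2 kcal/mol apart, inside the margin.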